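A: Start with the drawn structure, `CO[C:5](=[CH2:3])[O:1][CH2:2]/[CH:9]=[CH:4]/C1CCC1`. C5 carries a methoxy group, the methylene end C3 and the oxygen O1. O1 is tied to the methylene C2, then come C9 and C4, and C4 bears a cyclobutyl ring.

B: Which bonds must change to reach `CO[C:5]([CH2:3][C@@H:4](C1CCC1)[CH:9]=[CH2:2])=[O:1]`?

A: C3-C4 forms and O1-C2 breaks. C5-O1 rises to a double bond and C2-C9 rises to a double bond. C3-C5 drops to a single bond and C9-C4 drops to a single bond. At the transition state the reacting atoms form a ring of six atoms, in the boat shape.

B: What would one say about the climb with only the structures in hand?

A: The forecaster reasoned that the methoxy group on C5 should ease the climb. It reasoned that the cyclobutyl group on C4 would get in the way of C3 and would give no electronic help. The forecaster thought a boat would cost extra over a chair, so it expected a raised barrier.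

B: And the energy of the reaction?

A: The forecaster argued that the new ester carbonyl should outweigh the change to a terminal vinyl group. It assumed the cyclobutane would contribute nothing, so a clear release of energy was expected.

B: Fix the convention, then.

A: Here barriers are counted from the reactant at its lowest located minimum; unless something else is named they are given in electronic energy, in the gas phase, at ωB97M-V/def2-TZVP//B3LYP-D3(BJ)/def2-SVP. The saddle point stands at a 26.3 kcal/mol barrier in electronic energy above the reactant at its lowest located minimum at ωB97M-V/def2-TZVP//B3LYP-D3(BJ)/def2-SVP in the gas phase.

B: The blind forecast of 31.0 kcal/mol for the barrier in electronic energy above the reactant at its lowest located minimum at ωB97M-V/def2-TZVP//B3LYP-D3(BJ)/def2-SVP in the gas phase was 4.7 kcal/mol too high.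

A: On the two sides of the arrow: the blind forecast of -24.0 kcal/mol for the reaction energy in electronic energy between the separate, relaxed molecules of the two sides at ωB97M-V/def2-TZVP//B3LYP-D3(BJ)/def2-SVP in the gas phase was 11.2 kcal/mol too high.

B: Now the other kinds of energy. What is the zero-point term?

A: It is the vibrational energy that a molecule keeps even at absolute zero. With it included, the calculation has a 24.7 kcal/mol barrier in electronic energy with zero-point energy above the reactant at its lowest located minimum at ωB97M-V/def2-TZVP//B3LYP-D3(BJ)/def2-SVP in the gas phase.

B: And the thermal terms on top of that?

A: The same saddle point then shows a 24.5 kcal/mol barrier in enthalpy above the reactant at its lowest located minimum at ωB97M-V/def2-TZVP//B3LYP-D3(BJ)/def2-SVP in the gas phase.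

B: What comes next in the sequence?

A: The computed frequencies lead to a 25.9 kcal/mol barrier in free energy (harmonic, 1 atm) above the reactant at its lowest located minimum at ωB97M-V/def2-TZVP//B3LYP-D3(BJ)/def2-SVP in the gas phase.

B: What comes of treating the low modes after Grimme and moving the standard state?

A: The same saddle point is then quoted as a 25.2 kcal/mol barrier in free energy (low modes after Grimme, 1 M) above the reactant at its lowest located minimum at ωB97M-V/def2-TZVP//B3LYP-D3(BJ)/def2-SVP in the gas phase.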